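`CCOC(=O)c1c[c:6]2c(cc1F)[c:5]([C:8](=[O:1])[O-:4])[n:9][o:3]2`

Note to self on what "the barrier" means for this one. Two bonds have to break, C8-C5 and N9-O3, and the drawing forms no new one: `CCOC(=O)c1c[c:6]2c(cc1F)[c:5]([C:8](=[O:1])[O-:4])[n:9][o:3]2>>CCOC(=O)c1c[c:6]([O-:3])c([C:5]#[N:9])cc1F.[C:8](=[O:1])=[O:4]`. The step drawn here, read from left to right, is a Kemp decarboxylation, in which a 1,2-benzisoxazole-3-carboxylate loses carbon dioxide as the N-O bond breaks, drawn as one step.

Reading the left side: a benzene ring carries the ethyl ester and the fluorine, and it shares an edge with a five-membered ring made of C5, N9, O3, C6 and the fusion carbon next to C5. C6 is bonded to O3, O3 to N9 and N9 to C5, and C5 carries the carboxylate through C8. The formal negative charge is drawn on O4. On the right, C5-N9 is the triple bond of a cyano group, O3 sits on C6 with the formal negative charge, and C8 has gone off with O1 and O4 as carbon dioxide, where O4-C8 rises to a double bond. The ester and the fluorine stay on the benzene ring.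

One saddle point stands between these two sides, and its barrier can be quoted as several numbers, all correct. How high is it? From which minimum does the count start? How far does the number move when the structures stay put and the energy method changes?

Convention for everything below: unless the sentence names something else, read every energy as electronic energy at ωB97M-V/def2-TZVP on geometries from B3LYP-D3(BJ)/ma-def2-SVP (with p functions on hydrogen) in a conductor-like polarizable continuum model of acetonitrile and every barrier as measured from the reactant at its lowest located minimum; the geometries were optimised in that medium too. The saddle point stands at a 28.7 kcal/mol barrier in electronic energy above the reactant at its lowest located minimum at ωB97M-V/def2-TZVP//B3LYP-D3(BJ)/ma-def2-SVP (with p functions on hydrogen) in a conductor-like polarizable continuum model of acetonitrile.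

The path has a starting point of its own, the structure that its reactant end settles into. Counted from there, the calculation has a 28.7 kcal/mol barrier in electronic energy above the minimum at the reactant end of the path at ωB97M-V/def2-TZVP//B3LYP-D3(BJ)/ma-def2-SVP (with p functions on hydrogen) in a conductor-like polarizable continuum model of acetonitrile.

Now the structures stay fixed and the energy method changes. One set of structures, the saddle point and the minima on both sides as optimised at B3LYP-D3(BJ)/ma-def2-SVP (with p functions on hydrogen), gives a barrier in electronic energy above the reactant at its lowest located minimum in a conductor-like polarizable continuum model of acetonitrile of 20.9 kcal/mol at B3LYP-D3(BJ)/ma-def2-SVP (with p functions on hydrogen), 29.9 kcal/mol at M06-2X/def2-TZVP, 25.3 kcal/mol at PBE0-D3(BJ)/def2-TZVP, 27.4 kcal/mol at ωB97X-D/def2-TZVP and 28.7 kcal/mol at ωB97M-V/def2-TZVP.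

Last, where the step leads. The path gives a -24.3 kcal/mol reaction energy in electronic energy between the minima at the two ends of the path at ωB97M-V/def2-TZVP//B3LYP-D3(BJ)/ma-def2-SVP (with p functions on hydrogen) in a conductor-like polarizable continuum model of acetonitrile. The geometry's own method gives a -23.5 kcal/mol reaction energy in electronic energy between the minima at the two ends of the path at B3LYP-D3(BJ)/ma-def2-SVP (with p functions on hydrogen) in a conductor-like polarizable continuum model of acetonitrile.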